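What happens in `O=CC1C[O:7][CH2:3]1>>[H][H].O=C[C@H]1C[O+:7]=[C-:3]1`, and what margin do I keep on the barrier of a further step of its kind?

Start with the bonds to be made and broken: H3a-H3b forms, C3-H3a and C3-H3b break, and O7-C3 rises to a double bond.

Sorted by what happens to the bonds, this step stands with steps that start from one molecule, from two public data sets, recomputed at one level, in which likewise a hydrogen-hydrogen bond forms, two carbon-hydrogen bonds break and a carbon-oxygen single bond becomes a double bond.

In the steps of one class the same bonds change and the same ones share an atom; the members have at most 8 non-hydrogen atoms.

Now let us read the reactant carefully. It is an oxetane, a four-membered ring of three carbons and one oxygen, and that oxygen is O7. The ring carbon that has no bond to O7 bears a formyl group and one hydrogen. C3 is a ring methylene carbon. Its four bonds go to O7, to the ring carbon with the formyl group, to H3a and to H3b. O7 has two bonds, one to C3 and one to the other ring methylene carbon. Both hydrogens that are lost stand on the same carbon, C3, and the new H3a-H3b bond joins them into molecular hydrogen, the first of the two products. What is new in the second product is the O7-C3 double bond within the ring: C3 now bears no hydrogen and a formal negative charge, and O7 bears a formal positive charge. At the saddle point C3, H3a and H3b form a ring of three atoms, and O7 lies outside it.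

In this class one molecule passes through the saddle point; level, geometries and harmonic frequencies: B3LYP-D3(BJ)/def2-SVP; an ideal gas, 298.15 K, 1 atm; barriers count from the minimum at the reactant end of the path.

From electronic to Gibbs free energy a barrier adds three changes: zero-point energy, thermal enthalpy, and entropy times minus the temperature.

For this step the calculation gives 85.5 kcal/mol in electronic energy and 79.4 kcal/mol in free energy: its correction is -6.1 kcal/mol.

-6.5 kcal/mol is the median correction over 64 of the class's steps, and -7.2 kcal/mol to -6.1 kcal/mol holds four in five of them; the step told here lies at the upper end of that range.

With 6.5 kcal/mol taken off, the electronic barrier met the barrier in free energy within 0.7 kcal/mol in at least four of five counted steps; the same serves for a further step of the class.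

Here: 79.0 kcal/mol with the median correction, 79.4 kcal/mol by the calculation: 0.4 kcal/mol apart, inside the margin.

How often such an estimate holds was counted on some computed cases of the class; for further cases it may hold less often.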